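Here is today's reaction on the board: `N#CC[N:8]=[N+:2]=[N-:7].CCO[C:4]#[CH:9]>>CCO[c:4]1[n:7][n:2][n:8](CC#N)[cH:9]1`. Which bonds have to be made? Two of them: N8-C9 forms and N7-C4 forms. Which have to be broken? None outright. Count the atoms and you find every atom of the left side again on the right, hydrogens included. What changes besides the two new bonds are two bonds that are already there. N2-N7 is drawn double in the azide, and on the right it is a bond of the ring. C9-C4 is drawn triple in the alkyne, and on the right it is a bond of that same ring.

Now look at each partner in turn. The azide is a chain of three nitrogens: N8 carries the cyanomethyl group, N2 stands in the middle with a formal plus charge, and N7 stands at the end with a formal minus charge. The alkyne has two ends: C4 carries the ethoxy group through its oxygen, and C9 carries a hydrogen. Which end meets which? The product tells you: N7 is bonded to C4, and N8 is bonded to C9.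

Walk around the product and you pass C4, N7, N2, N8 and C9, then arrive back at C4. That makes a five-membered ring of three nitrogens and two carbons, a triazole. Where do the groups end up? The ethoxy group stays on C4, the cyanomethyl group stays on N8, and the hydrogen stays on C9, which stands between those two ring atoms. N2 and N7 carry no group at all. The cyano group has no bond on the list of changes.

How high, then, is the barrier to this ring closure? Energies are electronic, at B3LYP-D3(BJ)/def2-SVP; the barrier is counted from the complex of the two partners; each number in a solvent rests on single points at the gas-phase geometries and is set against the gas phase; 0.5 kcal/mol or less counts as about the same. For this step the calculation finds a barrier of 20.1 kcal/mol in the gas phase. With the conductor-like model, acetonitrile raises the barrier by 0.9 kcal/mol; toluene raises it by 0.5 kcal/mol: the second counts as about the same as in the gas phase. With SMD, acetonitrile raises the barrier by 0.5 kcal/mol; toluene lowers it by 0.3 kcal/mol: both count as about the same as in the gas phase. Between the conductor-like model and SMD the barrier differs most for toluene: by 0.8 kcal/mol, SMD's being the lower. By charge is meant the IAO charge. The labelled atoms are the three azide nitrogens N8, N2 and N7 and the two alkyne carbons C4 and C9, and at them N8-C9 and N7-C4 form while N2-N7 and C9-C4 change their bond order. Signs aside, the labelled atoms bear 0.29 e less charge at the transition state than at the reactant end of the path. In every 100 steps computed alike whose labelled atoms bear over 0.10 e less charge, signs aside, at the transition state, acetonitrile in the conductor-like model lowers the barrier in 31, raises it in 33 and leaves it about the same in 36: this step belongs to the 33 with the higher barrier; in SMD acetonitrile leaves this step's barrier about the same.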